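Student: What happens when these two molecules meet, and how high is the barrier?

Tutor: Start with the drawing, `CC(C)/[CH:7]=[N+:9](/C)[CH2-:3].N#CC[N:4]=[CH2:1]>>CC(C)[C@@H:7]1[N:9](C)[CH2:3][N:4](CC#N)[CH2:1]1`. Partner A is `[CH2-:3]/[N+:9](C)=[CH:7]\C(C)C`, which bears C3, C7 and N9, and partner B is `[CH2:1]=[N:4]CC#N`, which bears C1 and N4. In partner A, C7 carries an isopropyl group, N9 carries a methyl group and the positive charge, and C3 is a methylene end with the negative charge. In partner B, C1 is a methylene end, double-bonded to N4, and N4 carries the cyanomethyl group.

Now compare the two sides. C7-C1 forms and C3-N4 forms, so a ring closes through C7, N9, C3, N4 and C1. That ring has five atoms. C7-N9 drops to a single bond, and C1-N4 drops to a single bond. As drawn, from left to right, this step is a 1,3-dipolar cycloaddition of an azomethine ylide to an imine.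

This leaves some open questions. How far has each new bond come at the saddle point, and where does that point lie between the two ends? Which partner gives up charge? What does it cost to bend each partner into shape?

Take the geometry next. The optimised transition state has 2.25 Å for C7-C1 and 2.52 Å for C3-N4 at the transition state, and the arrangement is endo. The product has C7-C1 measuring 1.54 Å at the product end of the path and C3-N4 measuring 1.48 Å.

To judge progress, we need bond orders. Bond orders are Wiberg bond orders in the IAO basis and charges are IAO charges, at B3LYP-D3(BJ)/def2-SVP. C7-C1 has made 32% of its change in bond order at the transition state, and C3-N4 has made 19% of its change in bond order. On average the two forming bonds stand at 26% of their change in bond order, and the saddle point is early. Among the bonds of the drawn skeleton, the calculation has a C7-N9 bond order of 1.24 at the transition state, a C1-N4 bond order of 1.62 and a C3-N9 bond order of 1.42.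

What about the flow of charge? Partner A has given up 0.27 e of charge at the transition state, and partner B has taken up 0.27 e of charge at the transition state. On the atoms of the C3-N4 pair, C3 goes with a charge of -0.40 e on C3 at the reactant end of the path and a charge of -0.25 e on C3 at the transition state. N4 has a charge of -0.26 e on N4 at the reactant end of the path and a charge of -0.35 e on N4 at the transition state.

Energies come next, and they need a convention. Unless something else is named, an energy here is a free energy (low modes after Grimme, 1 atm) at ωB97M-V/def2-TZVP on geometries from B3LYP-D3(BJ)/def2-SVP in the gas phase and a barrier is counted from the complex of the two partners. For the cost of bending, the electronic distortion energy of partner A at B3LYP-D3(BJ)/def2-SVP in the gas phase, 7.9 kcal/mol, and that of partner B, 7.9 kcal/mol, are about the same. The two bent partners then meet with an electronic interaction energy of -23.7 kcal/mol between the two distorted partners at the transition state at B3LYP-D3(BJ)/def2-SVP in the gas phase.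

So how high is the step? The calculation gives a barrier of 6.2 kcal/mol at ωB97M-V/def2-TZVP//B3LYP-D3(BJ)/def2-SVP in the gas phase, in free energy (low modes after Grimme, 1 atm), above the complex of the two partners.

And where does it end? The step closes at the ring `CC(C)[C@H]1CN(CC#N)CN1C`, with a -49.5 kcal/mol reaction energy at ωB97M-V/def2-TZVP//B3LYP-D3(BJ)/def2-SVP in the gas phase, in free energy (low modes after Grimme, 1 atm), between the minima at the two ends of the path.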